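`c1ccc([C:3]#[N+:5][CH2-:2])cc1.c1ccc([C:9]#[CH:7])nc1`

Are C3-C9 and C2-C7 the bonds to be made in `c1ccc([C:3]#[N+:5][CH2-:2])cc1.c1ccc([C:9]#[CH:7])nc1>>c1ccc([C:3]2=[N:5][CH2:2][CH:7]=[C:9]2c2ccccn2)cc1`, and is any bond to be broken?

As drawn, from left to right, this step is a 1,3-dipolar cycloaddition of a nitrile ylide to an alkyne.

Both of those bonds form, C3-C9 between the two unsaturated carbons that will carry the aromatic rings, and C2-C7 between the methylene end and the hydrogen-bearing alkyne carbon. None breaks: every pair of atoms bonded on the left side stays bonded on the right.

What is the molecule that brings C3 and C2? The ylide `[CH2-:2][N+:5]#[C:3]c1ccccc1` is built on an open chain of three heavy atoms. C3 carries a phenyl ring and is triple-bonded to N5, which bears a formal positive charge. N5 is singly bonded to C2, a methylene end with a formal negative charge.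

What is its partner? The alkyne `[CH:7]#[C:9]c1ccccn1` has a triple bond between C9 and C7. C7 bears one hydrogen. C9 bears a pyridine ring, attached through the ring carbon beside the ring nitrogen.

What stands on the right side? The product `C1=C(c2ccccn2)C(c2ccccc2)=NC1` is a neutral molecule built on a five-membered ring that holds one nitrogen atom.

How are the reacting atoms bonded there? C3 and N5 share a double bond, and C9-C7 is drawn as a double bond. C2 is the methylene carbon of the ring, between N5 and C7, and carries no formal charge. The phenyl ring on C3 and the pyridine ring on C9 stand on neighbouring ring atoms.

The two levels differ in how the energy is computed, not in the structures: the geometries are those of B3LYP-D3(BJ)/def2-SVP; a reaction energy is the difference between the separate, relaxed molecules of the two sides; electronic energies in the gas phase are used throughout. For this step the calculation gives a reaction energy of -84.0 kcal/mol at B3LYP/def2-SVP and of -93.2 kcal/mol at B3LYP-D3(BJ)/def2-SVP, a shift of -9.2 kcal/mol. For this class (296 counted steps), the shift has a median of -7.3 kcal/mol, eight of ten from -9.4 kcal/mol to -5.8 kcal/mol; this step is among those counted and lies inside that span. For a further step of this class, the estimate of the reaction energy at B3LYP-D3(BJ)/def2-SVP is the value at B3LYP/def2-SVP less 7.3 kcal/mol, allowing 2.1 kcal/mol (how far that span reaches from its median); what the margin covers is the shift's spread among the counted steps, not the error of either level. On this step: -84.0 kcal/mol less 7.3 kcal/mol gives -91.3 kcal/mol; the calculation at B3LYP-D3(BJ)/def2-SVP has -93.2 kcal/mol; the two values lie 1.9 kcal/mol apart, inside the margin.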